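I start with the drawn reactant, `C[N:2]([CH2:7][CH:8]=[CH2:6])[C:9](c1ncco1)=[CH2:4]`. N2 carries a methyl group, the allyl chain that begins at C7, and C9. C9 bears the oxazolyl ring and the terminal methylene C4. The allyl chain runs from C7 through C8 to the methylene end C6.

Now the bonds. C4-C6 forms. N2-C7 breaks. C9-N2 rises to a double bond, and so does C7-C8. C4-C9 drops to a single bond, and so does C8-C6. The reacting atoms make a ring of six atoms at the transition state, in a chair shape. The product is `C/[N:2]=[C:9](/c1ncco1)[CH2:4][CH2:6][CH:8]=[CH2:7]`.

What would one expect from the structures alone? The forecaster reasoned that the new imine double bond should be worth more than the enamine double bond given up. It thought that the new carbon-carbon single bond should outweigh the carbon-nitrogen single bond that goes. The forecaster expected the oxazolyl ring to conjugate with the imine, and it expected the step to be clearly downhill. For the climb, the forecaster thought that a neutral enamine with no charge assistance should be fairly demanding. It reasoned that the heteroaryl group on C9 and the methyl group on N2 should help, so that the barrier should lie somewhat below that of an all-carbon analogue.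

I need a convention before any energy: barriers are counted from the reactant at its lowest located minimum; unless something else is named they are given in electronic energy, in the gas phase, at ωB97M-V/def2-TZVP//B3LYP-D3(BJ)/def2-SVP. For this saddle point I get a barrier of 35.1 kcal/mol in electronic energy above the reactant at its lowest located minimum at ωB97M-V/def2-TZVP//B3LYP-D3(BJ)/def2-SVP in the gas phase. The blind forecast of 26.0 kcal/mol for the barrier in electronic energy above the reactant at its lowest located minimum at ωB97M-V/def2-TZVP//B3LYP-D3(BJ)/def2-SVP in the gas phase was 9.1 kcal/mol too low. On the energy of the step as a whole, the blind forecast of -17.0 kcal/mol for the reaction energy in electronic energy between the separate, relaxed molecules of the two sides at ωB97M-V/def2-TZVP//B3LYP-D3(BJ)/def2-SVP in the gas phase was 8.5 kcal/mol too low.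

Next I walk through the kinds of energy. With the vibrational ground level included, going from electronic energy to electronic energy with zero-point energy at B3LYP-D3(BJ)/def2-SVP in the gas phase lowers the barrier, counted from the reactant at its lowest located minimum, by 1.2 kcal/mol. The enthalpy of activation is the difference in enthalpy between the transition state and the reactant, thermal terms included. Here going from electronic energy to enthalpy at B3LYP-D3(BJ)/def2-SVP in the gas phase lowers the barrier, counted from the reactant at its lowest located minimum, by 1.6 kcal/mol. The free-energy step comes next: the calculation finds a barrier of 34.9 kcal/mol in free energy (harmonic, 1 atm) above the reactant at its lowest located minimum at ωB97M-V/def2-TZVP//B3LYP-D3(BJ)/def2-SVP in the gas phase. I change the treatment of the low modes and arrive at a barrier of 34.5 kcal/mol in free energy (low modes after Grimme, 1 atm) above the reactant at its lowest located minimum at ωB97M-V/def2-TZVP//B3LYP-D3(BJ)/def2-SVP in the gas phase. I change the standard state as well and arrive at a barrier of 34.5 kcal/mol in free energy (low modes after Grimme, 1 M) above the reactant at its lowest located minimum at ωB97M-V/def2-TZVP//B3LYP-D3(BJ)/def2-SVP in the gas phase.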